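The forecaster had before it only the two drawn structures, the list of bonds that change, and the method to be used; it had no geometry, no energy and no bond order. The reactant is `C=[C:9]=[C:4](C)[CH:7](C)[C:1](N)=O` and the product is `C=[C:9]([C:1](N)=O)/[C:4](C)=[CH:7]\C`. Read off the drawings, the amide carbon C1 leaves the saturated carbon C7 and arrives at the allene carbon C9. C1-C7 breaks and C1-C9 forms. C4 stands between C7 and C9 and carries a methyl group, as does C7. The reacting atoms C1, C7, C4 and C9 make up a ring of four atoms at the transition state.

The forecaster reasoned that a shift of a carbon group across three carbons would be a difficult process to run in a single event. It thought that the carbonyl group on the migrating carbon could soften the orbital mismatch, and that the amide nitrogen and the carbonyl oxygen could stabilise radical-like or charge-separated character on that carbon. The forecaster argued that the methyl groups on C4 and C7 would lend some stabilisation to the three-carbon framework, and that C9 would be an open terminus. It therefore expected a barrier below that of a plain alkyl shift but above ordinary pericyclic values. For the geometry, the forecaster pictured C1 bridging C7 and C9 through two stretched partial bonds of comparable length. It expected the forming bond to be the longer of the two, since the release of energy should pull the saddle point somewhat toward the reactant side. The forecaster judged that the reorganisation of allene into diene would be about midway, and it concluded that the transition state should be called central.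

The geometry comes first. At the outset the bond to be broken is an ordinary single bond, with C1-C7 at 1.54 Å at the reactant end of the path. The optimised saddle point has C1-C9 at 1.73 Å at the transition state. On that distance, the forecast of 2.25 Å for C1-C9 was 0.52 Å too long. The other partial bond of the four-membered ring appears with C1-C7 at 1.78 Å. The forecast of 2.15 Å for C1-C7 was 0.37 Å too long. The structure is characterised by a single imaginary frequency of 963i cm-1, and within that mode C1-C9 makes up 50% of the stretching of the two forming and breaking bonds in the imaginary mode.

How far each bond has come is a matter of bond orders; charges are IAO charges and bond orders are Wiberg bond orders in the IAO basis, at B3LYP-D3(BJ)/def2-SVP. The migrating carbon is held with a C1-C9 bond order of 0.63 at the transition state and a C1-C7 bond order of 0.63. Set against the end points of the path, C1-C9 stands at 66% of its change in bond order, whereas C1-C7 stands at 33% of its change in bond order. For the pair as a whole, the two forming and breaking bonds have made 49% of their change in bond order on average. As to where the saddle point lies along the path, the blind forecast that the transition state would be central holds: the transition state is central.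

The energy remains. A convention is needed here: what follows is electronic energy at M06-2X/def2-TZVP on geometries from B3LYP-D3(BJ)/def2-SVP in the gas phase wherever nothing else is named, with each barrier counted from the minimum at the reactant end of the path. For the overall change the calculation gives a reaction energy of -12.7 kcal/mol in electronic energy between the minima at the two ends of the path at M06-2X/def2-TZVP//B3LYP-D3(BJ)/def2-SVP in the gas phase. The climb to the four-membered saddle point comes out as a barrier of 79.5 kcal/mol in electronic energy above the minimum at the reactant end of the path at M06-2X/def2-TZVP//B3LYP-D3(BJ)/def2-SVP in the gas phase. Against this value, the blind forecast of 38.0 kcal/mol for the barrier in electronic energy above the minimum at the reactant end of the path at M06-2X/def2-TZVP//B3LYP-D3(BJ)/def2-SVP in the gas phase was 41.5 kcal/mol too low.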